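The question: in the step `[H]/N=[C:4](/C)[CH:8](N)[CH2:5][NH2:6]>>N[CH:8]=[CH2:5].[H]/N=[C:4](/C)[NH2:6]`, which bonds change, and how far and which way is its barrier corrected? The ring of atoms in which the bonds change is the ring of four atoms at the saddle point, C4, C8, C5 and N6. A class here gathers steps in which the same bonds change; in this step a carbon-nitrogen bond forms, a carbon-carbon bond breaks, a carbon-nitrogen bond breaks and a carbon-carbon single bond becomes a double bond; its fellow members are steps that start from one molecule, from two public data sets, recomputed here. Membership goes by the changing bonds and by which of them share an atom, not by what else the molecule bears; the largest member has 10 non-hydrogen atoms. The reactant is one open chain of four carbon atoms that ends in an amino group. C4 is an imine carbon: it bears a methyl group, a double bond to a nitrogen that carries one hydrogen, and a single bond to C8. C8 bears an amino group of its own and one hydrogen. C5 is a methylene carbon that links C8 to N6, and N6 is the nitrogen of the terminal amino group. C4-N6 forms and C5-N6 breaks: N6 changes carbon. C8-C4 breaks, which parts the chain into two molecules, and C8-C5 rises to a double bond. One product is an amidine, in which C4 now bears N6 as an amino group beside its methyl group and its imine nitrogen. The other is an enamine, in which C8 keeps its amino group and one hydrogen and C5 has two hydrogens. In this class one molecule passes through the saddle point; its barriers here are measured from the minimum at the reactant end of the path, at B3LYP-D3(BJ)/def2-SVP, on that level's own geometries and harmonic frequencies, the gas ideal at 1 atm, 298.15 K. To the electronic barrier are added the changes in zero-point energy and thermal enthalpy and the entropy term, which is minus the temperature times the change in entropy. This step's barrier goes from 70.3 kcal/mol in electronic energy to 68.3 kcal/mol in free energy: by -2.0 kcal/mol. Among 387 steps of this class the correction runs from -3.4 kcal/mol to -0.8 kcal/mol in four cases of five, with -1.9 kcal/mol as its median; the step told here lies inside that range. On a further step of the class take 1.9 kcal/mol off the electronic barrier and keep a margin of 1.5 kcal/mol: that held in at least four of five counted steps. Here: 70.3 kcal/mol less 1.9 kcal/mol leaves 68.4 kcal/mol, against 68.3 kcal/mol computed: 0.1 kcal/mol apart, inside the margin.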